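`CC[N-:6]/[N+:8](C)=[N:3]/C.FC(F)(F)[C:7]#[CH:9]>>CC[N:6]1[N:8](C)[N:3](C)[C:7](C(F)(F)F)=[CH:9]1`

`CC[N-:6]/[N+:8](C)=[N:3]/C.C[C:7]#[CH:9]>>CC[N:6]1[N:8](C)[N:3](C)[C:7](C)=[CH:9]1`

Taken from left to right as drawn, the one reaction is a 1,3-dipolar cycloaddition of an azimine to an alkyne and so is the other.

The single change between the two reactions is the group on C7: the trifluoromethyl member carries a trifluoromethyl group there, the methyl member a methyl group. In both members the left-hand side holds two molecules. One is the open azimine chain of N6, N8 and N3, with an ethyl group on N6 and a methyl group on each of N8 and N3; N6 bears the formal negative charge, N8 the formal positive charge, and N8 and N3 are joined by a double bond. The other is a terminal alkyne, with C7 triple-bonded to C9 and a hydrogen on C9. The right-hand side is one neutral molecule with a ring of five atoms: N6, N8, N3, C7 and C9. It has two bonds that the left-hand side lacks, N3-C7 and N6-C9. No link between two atoms is gone; N3-N8 drops to a single bond, and C7-C9 is a double bond on the right-hand side. The changed group stands directly on C7, an atom whose bonds change: on the alkyne carbon on the left-hand side, on the ring carbon bound to N3 and C9 on the right-hand side.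

The structures of reactants and products were optimised once, at B3LYP-D3(BJ)/def2-SVP, and both levels use them; both reaction energies are defined alike: the difference between the separate, relaxed molecules of the two sides, with the left-hand side subtracted; lower means further towards the negative; at 1.0 kcal/mol or less apart, two reaction energies are too close to call; neither the kind of energy nor the medium changes: each number is an electronic reaction energy in the gas phase. The trifluoromethyl member's reaction energy at B3LYP-D3(BJ)/def2-SVP amounts to -62.0 kcal/mol, the methyl member's to -53.6 kcal/mol; the trifluoromethyl member's reaction energy is the lower of the two, by 8.4 kcal/mol. For the reaction energy at ωB97M-V/def2-TZVP the calculation returns -60.3 kcal/mol for the trifluoromethyl member and -53.5 kcal/mol for the methyl member, so that the trifluoromethyl member lies 6.8 kcal/mol lower. Run the methyl member's reaction forwards and the trifluoromethyl member's backwards, on paper: the energy of that exchange is the methyl member's reaction energy less the trifluoromethyl member's. The step from B3LYP-D3(BJ)/def2-SVP to ωB97M-V/def2-TZVP changes the reaction energy of the trifluoromethyl member by +1.7 kcal/mol and that of the methyl member by +0.1 kcal/mol: the difference goes from +8.4 kcal/mol to +6.8 kcal/mol, a change of 1.6 kcal/mol. Within the class (570 counted pairs from 377 reactions), one reaction energy shifts by 1.6 kcal/mol and a pair's difference by 1.1 kcal/mol (median sizes); in eight pairs out of ten the difference changes by 2.0 kcal/mol at most; 447 pairs can be ranked at B3LYP-D3(BJ)/def2-SVP, and at ωB97M-V/def2-TZVP the ranking is unchanged in 417, reversed in 1 and lost, as too close, in 29; that count includes this pair. In the case of one more pair from this class, take the difference as it stands at B3LYP-D3(BJ)/def2-SVP and use that value at ωB97M-V/def2-TZVP: eight pairs out of ten stay within 2.0 kcal/mol; of the 447 ranked pairs the ranking survives in 417; single reaction energies are shifted more, but less than twice as much: 1.6 kcal/mol against 1.1 kcal/mol in the median; the accuracy of either level is not what these counts test. For this pair the rule is off by 1.6 kcal/mol, a miss within the 2.0 kcal/mol that covers eight pairs in ten; at B3LYP-D3(BJ)/def2-SVP as at ωB97M-V/def2-TZVP, the lower reaction energy belongs to the trifluoromethyl member.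

How often such an estimate holds was counted on some computed cases of the class; for further cases it may hold less often.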